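A: All the forecaster could see were the two structures, the bonds that change, the level and the medium. It saw no number from the calculation.

B: Then start from the same place. What is drawn?

A: `CC[C:5]1=[CH:8][CH:4]=[CH:3][C@@H:2]1[Si:1](C)(C)C>>CC[C@@:5]1([Si:1](C)(C)C)[CH:8]=[CH:4][CH:3]=[CH:2]1`

B: Read that for me, atom by atom.

A: On the left, a ring of five carbons carries the trimethylsilyl group on C2 and the ethyl group on C5. The ring double bonds are C5-C8 and C4-C3. On the right, both groups stand on C5, and the ring double bonds are C2-C3 and C8-C4.

B: Which bonds must change, read straight from the drawing?

A: Si1-C2 breaks and Si1-C5 forms. C5-C8 and C4-C3 each drop to a single bond, while C2-C3 and C8-C4 each rise to a double bond.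

A: The step drawn here, read from left to right, is a [1,5]-sigmatropic shift of a silyl group around a cyclopentadiene ring.

B: What did the forecaster make of silicon here?

A: The forecaster reasoned that a large and polarizable silicon atom with long bonds to carbon could bridge C2 and C5 at once. Those bonds should stretch easily, it argued.

B: And the ethyl group on C5?

A: The forecaster thought the product should lie somewhat above the reactant because it puts both groups on one carbon and takes the ethyl group out of conjugation with the diene. It reasoned that this should add to the barrier.

B: What about the shape of the saddle point?

A: The forecaster expected both partial bonds to silicon to be stretched past a normal silicon-carbon bond. It reasoned that a step going up in energy should leave the forming Si1-C5 slightly shorter than the breaking Si1-C2. It judged that the transition state should remain central.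

B: Good. Let us take the climb first. How high is it?

A: Energies need a convention. What follows is electronic energy at ωB97M-V/def2-TZVP on geometries from B3LYP-D3(BJ)/def2-SVP in the gas phase wherever nothing else is named, with each barrier counted from the reactant at its lowest located minimum. In the calculation, the barrier in electronic energy above the reactant at its lowest located minimum in the gas phase, always with the saddle point and the minima on both sides as optimised at B3LYP-D3(BJ)/def2-SVP, comes to 16.5 kcal/mol at B3LYP-D3(BJ)/def2-SVP, 16.6 kcal/mol at B3LYP-D3(BJ)/6-31G(d), 14.4 kcal/mol at M06-2X/6-311+G(d,p), 14.2 kcal/mol at PBE0-D3(BJ)/def2-SVP and 15.0 kcal/mol at ωB97M-V/def2-TZVP. The blind forecast of 16.0 kcal/mol for the barrier in electronic energy above the reactant at its lowest located minimum at ωB97M-V/def2-TZVP//B3LYP-D3(BJ)/def2-SVP in the gas phase lies 1.0 kcal/mol over the calculated value and counts as a hit.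

B: What does a continuum medium do to that climb?

A: Going from the gas phase to the SMD (solvation model based on density) continuum model of acetonitrile at B3LYP-D3(BJ)/def2-SVP, in electronic energy, moves the barrier, counted from the reactant at its lowest located minimum, by 0.0 kcal/mol, which counts as about the same. Likewise, going from the gas phase to the SMD (solvation model based on density) continuum model of toluene at B3LYP-D3(BJ)/def2-SVP, in electronic energy, moves the barrier, counted from the reactant at its lowest located minimum, by 0.0 kcal/mol, which counts as about the same.

B: And the two ends of the step, compared with each other?

A: Between them the calculation places a reaction energy of 2.9 kcal/mol in electronic energy between the separate, relaxed molecules of the two sides at ωB97M-V/def2-TZVP//B3LYP-D3(BJ)/def2-SVP in the gas phase.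

B: Now the distances at silicon, starting with the bond that breaks.

A: The path starts from Si1-C2 measuring 1.93 Å at the reactant end of the path, and the saddle point has Si1-C2 measuring 2.18 Å at the transition state. The forecast of 2.38 Å for Si1-C2 is 0.20 Å longer than the calculated value.

B: The other side?

A: The path ends at Si1-C5 measuring 1.96 Å at the product end of the path, and the optimised saddle point has Si1-C5 measuring 2.25 Å at the transition state. The forecast of 2.33 Å for Si1-C5 is 0.08 Å longer than the calculated value and counts as a hit. Si1-C5 at the transition state, 2.25 Å, is longer than Si1-C2, 2.18 Å. The forecaster's guess that the forming bond would be slightly shorter than the breaking bond does not hold.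

B: What happens to the charges while silicon moves across?

A: The charges are IAO charges and the bond orders are of Wiberg's kind, in the IAO basis, at B3LYP-D3(BJ)/def2-SVP. The computed structures carry a charge of 1.12 e on Si1 at the reactant end of the path and a charge of 1.13 e on Si1 at the transition state. The carbon that silicon leaves has a charge of -0.37 e on C2 at the reactant end of the path and a charge of -0.26 e on C2 at the transition state. The carbon that receives it has a charge of 0.00 e on C5 at the reactant end of the path and a charge of -0.08 e on C5 at the transition state.

B: And the ring bonds at the saddle point?

A: The two bonds gaining double-bond character show a bond order of 1.32 for C2-C3 and a bond order of 1.42 for C8-C4. The two bonds giving it up show a bond order of 1.35 for C5-C8 and a bond order of 1.46 for C4-C3.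

B: How does the route look from end to end?

A: The path has a single stage.

B: How far have the two bonds to silicon come at the saddle point?

A: There the structure has a bond order of 0.35 for Si1-C5 at the transition state and a bond order of 0.41 for Si1-C2. Si1-C5 has made 46% of its change in bond order, and Si1-C2 has made 48% of its change in bond order. On average the two forming and breaking bonds stand at 47% of their change in bond order, and the calculation assigns a synchronicity of 0.97 at the transition state. As for the look of the transition state, the blind forecast that the transition state would be central holds: the transition state is central.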